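`F[C:7]F.C[C:9](C)=[CH:8]C=O`

Which bonds have to be made and which broken among C7, C8 and C9? Read them off the reaction as drawn: `F[C:7]F.C[C:9](C)=[CH:8]C=O>>C[C:9]1(C)[C:7](F)(F)[C@H:8]1C=O`. As drawn, from left to right, this step is an addition of a singlet carbene to an alkene (cyclopropanation). On the left you have difluorocarbene, `F[C:7]F`, whose C7 carries two fluorine atoms and has no other neighbour. Its partner, `C[C:9](C)=[CH:8]C=O`, is an unsaturated aldehyde: C9 bears two methyl groups and is doubly bonded to C8, and C8 bears one hydrogen and the aldehyde group. On the right you find a single molecule, the cyclopropane `C[C:9]1(C)[C@H:8](C=O)[C:7]1(F)F`. What is new on that side? C7-C9 forms and C7-C8 forms, and these two new bonds close a three-membered ring of C7, C8 and C9. And what is gone? No bond is lost outright, but C9-C8 drops to a single bond. C8 is drawn with a defined configuration, the one stereocentre of the product.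

Electronic energies in the gas phase are used throughout; both levels are run on one set of geometries, from B3LYP-D3(BJ)/def2-SVP; by reaction energy is meant the difference between the separate, relaxed molecules of the two sides. From B3LYP/def2-SVP to B3LYP-D3(BJ)/def2-SVP this step's reaction energy goes from -47.6 kcal/mol to -51.3 kcal/mol, a shift of -3.7 kcal/mol. Within the class, over 153 counted steps, the shift has a median of -4.2 kcal/mol, eight of ten from -7.0 kcal/mol to -3.4 kcal/mol; this step is among those counted and lies inside that span. As to a further step of the class, the estimate of the reaction energy at B3LYP-D3(BJ)/def2-SVP is the value at B3LYP/def2-SVP less 4.2 kcal/mol, allowing 2.8 kcal/mol (how far that span reaches from its median); the margin is on the shift between the two levels alone, not on how accurate either level is; in this class the margin exceeds half of the median shift (2.8 kcal/mol against 4.2 kcal/mol): eight of ten counted steps shift the same way, by anything from -7.0 kcal/mol to -3.4 kcal/mol, so the rule gives the direction rather than the size. Applied to this step, the rule turns -47.6 kcal/mol into -51.8 kcal/mol (less 4.2 kcal/mol), against -51.3 kcal/mol at B3LYP-D3(BJ)/def2-SVP; the difference, 0.5 kcal/mol, is inside the margin; taken over unchanged, the value at B3LYP/def2-SVP would lie 3.7 kcal/mol from the one at B3LYP-D3(BJ)/def2-SVP.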